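Bonds to account for in `Clc1ccc([C@H:9]2[CH:2]=[CH:1][CH2:5][CH:3]=[CH:11]2)cc1>>Clc1ccc(-[c:9]2[cH:2][cH:1][cH:5][cH:3][cH:11]2)cc1.[H][H]`: H9-H5 is the new bond on the product side, and H9-C9 and C5-H5 are gone.

As drawn, from left to right, this step is a loss of dihydrogen from a cyclohexa-1,4-diene to an arene.

Left side first, one molecule: `Clc1ccc([CH:9]2[CH:2]=[CH:1][CH2:5][CH:3]=[CH:11]2)cc1`, a six-membered carbon ring carrying a para-chlorophenyl group. The ring runs C9, C2, C1, C5, C3, C11, with C11 bonded to C9; C2-C1 and C3-C11 are drawn double. C9 and C5 are the reacting carbons. They stand opposite each other in the ring, and each has a doubly bonded carbon as neighbour on both sides. C9 carries H9 and the aryl group, so it has one hydrogen. C5 carries H5 and one further, unnamed hydrogen.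

Right side, two molecules: `Clc1ccc(-[c:9]2[cH:2][cH:1][cH:5][cH:3][cH:11]2)cc1`, para-chlorobiphenyl, and `[H][H]`, dihydrogen, made of H9 and H5. The ring of C9 to C11 is now a benzene ring. C9 bears the aryl group and no hydrogen; C5 bears one hydrogen. C9-C2, C9-C11, C1-C5 and C5-C3, single on the left, each gain double-bond character in that ring. C2-C1 and C3-C11 are arene ring bonds on the right.

A reaction energy is the difference between the separate, relaxed molecules of the two sides; the geometries come from B3LYP-D3(BJ)/def2-SVP and stay the same at both levels; the comparison is of electronic energies in the gas phase.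

This step's reaction energy reads -5.3 kcal/mol at B3LYP-D3(BJ)/def2-SVP and -7.0 kcal/mol at B3LYP-D3(BJ)/def2-TZVP; the shift is -1.7 kcal/mol.

In this class, with 117 steps counted, the shift has its median at -1.9 kcal/mol; -2.1 kcal/mol to -1.6 kcal/mol holds eight of ten; this step, one of those counted, lies inside that span.

For a further step of this class, the estimate of the reaction energy at B3LYP-D3(BJ)/def2-TZVP is the value at B3LYP-D3(BJ)/def2-SVP less 1.9 kcal/mol, give or take 0.3 kcal/mol (how far the span above reaches from its median); that margin is on the change of level alone.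

On this step: -5.3 kcal/mol less 1.9 kcal/mol gives -7.2 kcal/mol; at B3LYP-D3(BJ)/def2-TZVP the calculation gives -7.0 kcal/mol; the difference, 0.2 kcal/mol, is inside the margin.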